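We write the step on the board: `COC[C:7]([C:2](C)=[CH2:3])=[N+:5]=[N-:9]>>COC[C:7]1=[C:2](C)[CH2:3][N:9]=[N:5]1`. Let us look at what sits around the reacting atoms. C7 carries the methoxymethyl group and the two nitrogens; N5 bears the formal positive charge, and N9, at the end of the chain, bears the formal negative charge. Next to C7 stands C2, which bears a methyl group and is double-bonded to the methylene end, C3. The two ends of this chain are N9 and C3, so C3-N9 forms. In the same step, C2-C7 rises to a double bond, and C3-C2 and N5-C7 each drop to a single bond. The product as drawn holds a five-membered ring. In the drawing, the methyl group stays on C2 and the methoxymethyl group stays on C7.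

As drawn, from left to right, this step is a 1,5-electrocyclisation of a vinyldiazo compound to a 3H-pyrazole.

Now the questions for the board. How high is the saddle point between these two structures? Does one figure describe it, or do several? How far does the figure move with the kind of energy, and how far with the level of theory? Where does the step end up?

We keep the same saddle point throughout and begin by fixing a convention: unless something else is named, barriers are counted from the reactant at its lowest located minimum and given in electronic energy, in the gas phase, at ωB97M-V/def2-TZVP//B3LYP-D3(BJ)/def2-SVP. In the calculation, the climb comes out as a barrier of 26.0 kcal/mol above the reactant at its lowest located minimum, in electronic energy at ωB97M-V/def2-TZVP//B3LYP-D3(BJ)/def2-SVP in the gas phase.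

That is the bare electronic number, and we now walk along the kinds of energy beside it. The next entry on the board is a barrier of 24.9 kcal/mol above the reactant at its lowest located minimum, in electronic energy with zero-point energy at ωB97M-V/def2-TZVP//B3LYP-D3(BJ)/def2-SVP in the gas phase. Then comes a barrier of 24.4 kcal/mol above the reactant at its lowest located minimum, in enthalpy at ωB97M-V/def2-TZVP//B3LYP-D3(BJ)/def2-SVP in the gas phase. The following column holds a barrier of 25.4 kcal/mol above the reactant at its lowest located minimum, in free energy (harmonic, 1 atm) at ωB97M-V/def2-TZVP//B3LYP-D3(BJ)/def2-SVP in the gas phase. Giving the low modes their own treatment brings us to a barrier of 25.3 kcal/mol above the reactant at its lowest located minimum, in free energy (low modes after Grimme, 1 atm) at ωB97M-V/def2-TZVP//B3LYP-D3(BJ)/def2-SVP in the gas phase.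

One choice remains on this side of the board. The standard state of a free energy is the reference pressure or concentration at which every species is counted. With the reference switched, the calculation has a barrier of 25.4 kcal/mol above the reactant at its lowest located minimum, in free energy (harmonic, 1 M) at ωB97M-V/def2-TZVP//B3LYP-D3(BJ)/def2-SVP in the gas phase. Its partner on the board is a barrier of 25.3 kcal/mol above the reactant at its lowest located minimum, in free energy (low modes after Grimme, 1 M) at ωB97M-V/def2-TZVP//B3LYP-D3(BJ)/def2-SVP in the gas phase.

Now we turn to the other side of the board, where the structures stay as they are and the method changes. With the saddle point and the minima on both sides kept as optimised at B3LYP-D3(BJ)/def2-SVP, the barrier in electronic energy above the reactant at its lowest located minimum in the gas phase comes to 26.0 kcal/mol at B3LYP-D3(BJ)/def2-SVP, 28.3 kcal/mol at M06-2X/6-31G(d), 25.4 kcal/mol at PBE0-D3(BJ)/def2-TZVP, 27.4 kcal/mol at ωB97X-D/def2-TZVP and 26.0 kcal/mol at ωB97M-V/def2-TZVP.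

Each of these can also be held against the level of the geometry itself. Taking them one by one, in electronic energy in the gas phase, the change from B3LYP-D3(BJ)/def2-SVP to M06-2X/6-31G(d)//B3LYP-D3(BJ)/def2-SVP raises the barrier, counted from the reactant at its lowest located minimum, by 2.3 kcal/mol. Next, in electronic energy in the gas phase, the change from B3LYP-D3(BJ)/def2-SVP to ωB97X-D/def2-TZVP//B3LYP-D3(BJ)/def2-SVP raises the barrier, counted from the reactant at its lowest located minimum, by 1.4 kcal/mol. Finally, in electronic energy in the gas phase, the change from B3LYP-D3(BJ)/def2-SVP to PBE0-D3(BJ)/def2-TZVP//B3LYP-D3(BJ)/def2-SVP moves the barrier, counted from the reactant at its lowest located minimum, by 0.6 kcal/mol: the two values count as about the same.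

That leaves the far end of the path, the product with its ring. The step shows a reaction energy that comes to -8.5 kcal/mol between the minima at the two ends of the path, in electronic energy at B3LYP-D3(BJ)/def2-SVP in the gas phase. It also shows a reaction energy that comes to -14.7 kcal/mol between the minima at the two ends of the path, in electronic energy at ωB97M-V/def2-TZVP//B3LYP-D3(BJ)/def2-SVP in the gas phase.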